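Start with the bonds that have to be made and broken, and read them off `C/[CH:6]=[C:7](\N)[CH3:2].N[N:5]=[CH2:9]>>C[CH:6]([CH2:9][NH:5]N)[C:7](N)=[CH2:2]`. C6-C9 and H2-N5 have to be made, and C2-H2 has to be broken. By its class are meant the steps of two public data sets, computed anew, that share its pattern of bonds formed, broken and changed in order between the same elements. What are the two molecules? The one on the left, `C/[CH:6]=[C:7](/[CH3:2])N`, is an enamine with a chain of four carbons: C6 and C7 are joined by the double bond, C6 carries a methyl group and one hydrogen, and C7 carries an amino group and the methyl carbon C2, and H2 is one of the three hydrogens on C2. The other, `[CH2:9]=[N:5]N`, is the hydrazone of formaldehyde: C9 is a methylene end, doubly bonded to N5, and N5 carries an amino group. Which atoms meet? C6 of the enamine bonds to C9 of the hydrazone, and this new carbon-carbon bond links the two molecules. H2 leaves C2 and passes to N5. What happens to the three bonds between those sites? C7-C6 drops to a single bond, C2-C7 rises to a double bond, and C9-N5 drops to a single bond. How many atoms take part? At the saddle point the reacting atoms form a ring of six atoms: C2, H2, N5, C9, C6 and C7. The methyl group on C6, the amino group on C7 and the amino group on N5 stand beside these atoms and keep their bonds. What is new in the product, `[CH2:2]=[C:7](N)[CH:6](C)[CH2:9][NH:5]N`? C6 now bears C9, C2 is a methylene end doubly bonded to C7, and N5 bears the former H2 alongside its amino group. Both barriers are electronic energies in the gas phase, counted from the separated molecules, on geometries from B3LYP-D3(BJ)/def2-SVP. 30.6 kcal/mol at B3LYP/def2-SVP, 23.9 kcal/mol at B3LYP-D3(BJ)/def2-SVP: this step's barrier moves by -6.7 kcal/mol between the two. Among the 52 steps of its class computed alike the median move is -6.9 kcal/mol; between -8.7 kcal/mol and -5.7 kcal/mol lie eight of ten: this step lies inside that span. In eight of ten or more of these steps the class's median, added to the barrier at B3LYP/def2-SVP, gave the barrier at B3LYP-D3(BJ)/def2-SVP to within 1.8 kcal/mol: on a next step of the class computed alike allow for that much. For this step the sum is 23.7 kcal/mol and the barrier at B3LYP-D3(BJ)/def2-SVP 23.9 kcal/mol: 0.2 kcal/mol apart, within the allowance; without the median added the miss is 6.7 kcal/mol; this step is itself among the 52 steps counted.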